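`CCC[S:1][O:5][CH2:2][C:8]#[C:6]C(=O)OC`

S1 bears a propyl group and is singly bonded to O5. O5 links S1 to the methylene carbon C2, and C2 is attached to C8, one end of a carbon-carbon triple bond. The other end of that triple bond, C6, carries the methyl ester group, whose carbonyl carbon is bonded directly to C6. C8 bears nothing beyond C2 and C6, and C2 carries two hydrogens. Neither molecule as drawn contains a ring. The reaction as drawn is `CCC[S:1][O:5][CH2:2][C:8]#[C:6]C(=O)OC>>CCC[S@@:1](=[O:5])[C:6](C(=O)OC)=[C:8]=[CH2:2]`.

As drawn, from left to right, this step is a [2,3]-sigmatropic rearrangement of a propargylic sulfenate to an allenyl sulfoxide.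

Five atoms take part in the bond changes: S1, O5, C2, C8 and C6. At the saddle point these reacting atoms form a ring of five atoms. One bond forms and one breaks: the new bond C6-S1 joins sulfur to the alkyne carbon that bears the ester group, and C2-O5 breaks. O5-S1 rises to a double bond, C8-C2 rises to a double bond, and C6-C8 drops from a triple to a double bond. The propyl group stays on S1, and the ester group stays on C6. New in the product is the allene unit, in which C8 stands between two double bonds and C2 is a terminal methylene. C6 now bears sulfur and the ester group, and S1, which now bears the propyl group, O5 and C6, is drawn with a defined configuration.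

Barriers from the reactant at its lowest located minimum, in electronic energy, in the gas phase, on geometries optimised at B3LYP-D3(BJ)/def2-SVP. At B3LYP-D3(BJ)/def2-SVP this step's barrier is 16.9 kcal/mol, at B3LYP-D3(BJ)/def2-TZVP 10.9 kcal/mol: a move by -6.0 kcal/mol. Among the 65 steps of its class computed alike the median move is -5.2 kcal/mol; between -6.0 kcal/mol and -4.3 kcal/mol lie eight of ten: this step lies at the lower edge of that span. A next step of this class computed alike: its barrier at B3LYP-D3(BJ)/def2-SVP plus the class's median, give or take 0.9 kcal/mol, is what to expect at B3LYP-D3(BJ)/def2-TZVP: it held in eight of ten or more of these steps. This step's own sum, 11.7 kcal/mol, misses its barrier at B3LYP-D3(BJ)/def2-TZVP by 0.8 kcal/mol: within the allowance; without the median added the miss is 6.0 kcal/mol; this step is itself among the 65 steps counted.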